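Read as drawn, the ring `O=c1[cH:8][cH:6][cH:4][cH:1]o1` carries its ring oxygen on C1, and its carbonyl carbon sits next to C8, so the ester group links the two ends of the carbon chain C1, C4, C6, C8. The alkene `[CH2:3]=[CH:7]C(=O)C(F)(F)F` has a bare methylene end, C3, and at C7 a ketone carbonyl that bears a trifluoromethyl group. The reaction as drawn is `O=c1o[cH:1][cH:4][cH:6][cH:8]1.O=C(C(F)(F)F)[CH:7]=[CH2:3]>>O=C1O[C@@H:1]2[CH:4]=[CH:6][C@H:8]1[CH2:3][C@@H:7]2C(=O)C(F)(F)F`.

The step drawn here, read from left to right, is a Diels-Alder reaction of a 2-pyrone with an alkene.

Two bonds form, C8-C3 and C1-C7. C3-C7 drops to a single bond, C6-C4 rises to a double bond, and C8-C6 and C4-C1 each drop to a single bond.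

From the structures the forecaster reasoned that the ring should hold its four carbons flat and ready to react. The forecaster expected the ketone and its trifluoromethyl group to draw density from the alkene and to lower its empty orbital. It reasoned that such a pairing should keep the barrier down. It also reasoned that the ester carbonyl should pull on the diene and push the barrier back up somewhat. The forecaster expected a strong release of energy from turning two pi bonds into two new single bonds. It reasoned that the delocalization lost from the ring and the cost of the bridged product should take some of that back.

For what follows, energies are given in electronic energy at ωB97M-V/def2-TZVP//B3LYP-D3(BJ)/def2-SVP in the gas phase and a barrier is counted from the separated molecules, unless something else is named. The transition state, with the carbonyl group on the alkene s-cis to the reacting double bond beside it, has a barrier that comes to 17.2 kcal/mol in electronic energy above the separated molecules at ωB97M-V/def2-TZVP//B3LYP-D3(BJ)/def2-SVP in the gas phase.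

The blind forecast of 14.0 kcal/mol for the barrier in electronic energy above the separated molecules at ωB97M-V/def2-TZVP//B3LYP-D3(BJ)/def2-SVP in the gas phase was 3.2 kcal/mol too low.

Going from the bare electronic energy, the zero-point term gives a barrier that comes to 18.6 kcal/mol in electronic energy with zero-point energy above the separated molecules at ωB97M-V/def2-TZVP//B3LYP-D3(BJ)/def2-SVP in the gas phase. Enthalpy is the next kind, with a barrier that comes to 17.9 kcal/mol in enthalpy above the separated molecules at ωB97M-V/def2-TZVP//B3LYP-D3(BJ)/def2-SVP in the gas phase. At B3LYP-D3(BJ)/def2-SVP in the gas phase, enthalpy in place of electronic energy moves the barrier, counted from the separated molecules, by 0.7 kcal/mol: the two values count as about the same.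

Free energy is the next kind, and it shows a barrier that comes to 31.8 kcal/mol in free energy (harmonic, 1 atm) above the separated molecules at ωB97M-V/def2-TZVP//B3LYP-D3(BJ)/def2-SVP in the gas phase. At B3LYP-D3(BJ)/def2-SVP in the gas phase, free energy (harmonic, 1 atm) in place of electronic energy raises the barrier, counted from the separated molecules, by 14.6 kcal/mol. Treating the low modes after Grimme gives a barrier that comes to 32.6 kcal/mol in free energy (low modes after Grimme, 1 atm) above the separated molecules at ωB97M-V/def2-TZVP//B3LYP-D3(BJ)/def2-SVP in the gas phase.

The standard state of a free energy for dissolved molecules is a reference concentration, the molar one, at which each species is counted, in place of a reference pressure. The molar reference gives a barrier that comes to 29.9 kcal/mol in free energy (harmonic, 1 M) above the separated molecules at ωB97M-V/def2-TZVP//B3LYP-D3(BJ)/def2-SVP in the gas phase. With the low modes after Grimme, the same reference gives a barrier that comes to 30.7 kcal/mol in free energy (low modes after Grimme, 1 M) above the separated molecules at ωB97M-V/def2-TZVP//B3LYP-D3(BJ)/def2-SVP in the gas phase.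

The step leads on to the product. The path shows a -21.7 kcal/mol reaction energy in electronic energy between the minima at the two ends of the path at ωB97M-V/def2-TZVP//B3LYP-D3(BJ)/def2-SVP in the gas phase. The path also shows a -14.7 kcal/mol reaction energy in electronic energy between the minima at the two ends of the path at B3LYP-D3(BJ)/def2-SVP in the gas phase. The two sides show a -28.5 kcal/mol reaction energy in electronic energy between the separate, relaxed molecules of the two sides at ωB97M-V/def2-TZVP//B3LYP-D3(BJ)/def2-SVP in the gas phase.

The blind forecast of -25.0 kcal/mol for the reaction energy in electronic energy between the separate, relaxed molecules of the two sides at ωB97M-V/def2-TZVP//B3LYP-D3(BJ)/def2-SVP in the gas phase was 3.5 kcal/mol too high.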